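We write up `c1cncc([C:2]([CH:6]=[C:8]=[O:7])=[O:5])c1.C[C:10](C(F)(F)F)=[O:3]>>C[C@:10]1(C(F)(F)F)[O:5][C:2](c2cccnc2)=[CH:6][C:8](=[O:7])[O:3]1`, and the forecaster reasoned that the ketene carbon C8 should be the strongly electrophilic site to watch. Before we follow that thought any further, let us get the drawing straight.

The step drawn here, read from left to right, is a [4+2] cycloaddition of an alpha-oxoketene with a carbonyl compound to a 1,3-dioxin-4-one.

Partner A is `[O:7]=[C:8]=[CH:6][C:2](=[O:5])c1cccnc1`, which bears C2, O5, C6, O7 and C8, and partner B is `C[C:10](=[O:3])C(F)(F)F`, which bears O3 and C10.

Let us walk along partner A with a finger on the board. The pyridine ring carries C2, C2 carries O5 as a carbonyl oxygen, C2 is joined to C6, and C6 is joined to C8, which carries O7. Partner B is simpler to read: C10 bears a methyl group and a trifluoromethyl group, and it carries O3. Two bonds form, O5-C10 and C8-O3. The product as drawn holds a six-membered ring. In that drawing C2-C6 rises to a double bond, while O5-C2, C6-C8 and C10-O3 each drop to a single bond.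

So what would the saddle point look like to somebody who has only these drawings? The forecaster argued that the lone pair of O3 should engage C8 first and most strongly. The forecaster judged that O5 would be a weak nucleophile at the other end. The trifluoromethyl group should help to close the second bond, yet the forecaster expected O5-C10 to trail because that closure would need C10 to pyramidalise and the acyl fragment to rehybridise. The forecaster pictured a saddle point with C8-O3 already short and O5-C10 still long. For the height of the climb, the pyridyl group and the trifluoromethyl group should roughly cancel in their net effect. The forecaster assumed that this ketene should take up a carbonyl compound readily without catalysis, and it reasoned its way to one figure for the barrier from there. With one bond expected to be further on than the other and the ring still open, the forecaster concluded that the transition state would be central.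

That is the whole of the reasoning on the board, and now we turn to the calculation. The level is ωB97M-V/def2-TZVP//B3LYP-D3(BJ)/def2-SVP in the gas phase and the energies are given in electronic energy, unless something else is named; a barrier is counted from the complex of the two partners.

How high is the climb from that complex? The calculation gives a barrier in electronic energy above the complex of the two partners at ωB97M-V/def2-TZVP//B3LYP-D3(BJ)/def2-SVP in the gas phase that comes to 8.9 kcal/mol. The blind forecast of 16.0 kcal/mol for the barrier in electronic energy above the complex of the two partners at ωB97M-V/def2-TZVP//B3LYP-D3(BJ)/def2-SVP in the gas phase came out 7.1 kcal/mol too high.

We stay with energies for a moment. The step as a whole comes with a reaction energy of -23.5 kcal/mol in electronic energy between the minima at the two ends of the path at ωB97M-V/def2-TZVP//B3LYP-D3(BJ)/def2-SVP in the gas phase. Next we ask what the two partners spend on deformation on their way to the saddle point. The electronic distortion energy of partner B at B3LYP-D3(BJ)/def2-SVP in the gas phase, 5.5 kcal/mol, is smaller than that of partner A, 12.5 kcal/mol. The deformed pair then meets with an electronic interaction energy of -22.2 kcal/mol between the two distorted partners at the transition state at B3LYP-D3(BJ)/def2-SVP in the gas phase.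

What about the frontier orbitals of the two separate molecules? Across the pair we find a gap of 5.5 eV from the HOMO of partner A to the LUMO of partner B at B3LYP-D3(BJ)/def2-SVP and a gap of 5.7 eV from the HOMO of partner B to the LUMO of partner A at B3LYP-D3(BJ)/def2-SVP.

Before we go on to the bonds themselves, we need one convention on the board. By bond order is meant the Wiberg bond order in the IAO basis, by charge the IAO charge, at B3LYP-D3(BJ)/def2-SVP. Does charge pass from one molecule to the other on the way up? The saddle point carries a net charge of 0.02 e on partner A at the transition state and a net charge of -0.02 e on partner B at the transition state.

Now the geometry, one new bond at a time. The optimised structure has O5-C10 at 2.05 Å at the transition state. The forecast of 2.08 Å for O5-C10 came out 0.03 Å too long, which counts as a hit. On the ketene carbon, we read C8-O3 at 2.05 Å. The forecast of 1.72 Å for C8-O3 came out 0.33 Å too short. For scale, we set beside these O5-C10 at 1.42 Å at the product end of the path and C8-O3 at 1.39 Å.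

Lengths alone leave us wanting the electronic side of the same structure. The saddle point has an O5-C10 bond order of 0.24 at the transition state and a C8-O3 bond order of 0.23. Around the forming ring we then have a C2-C6 bond order of 1.24, an O5-C2 bond order of 1.53 and a C6-C8 bond order of 1.42. The carbonyl of partner B stands at a C10-O3 bond order of 1.62.

Let us trace the path itself. Along the path the bonds change in one stage, and along the path O5-C10 and C8-O3 change together. O5-C10 has covered 24% of the way to its product bond order at the transition state, and C8-O3 has covered 23% of the way to its product bond order. The two forming bonds have made 24% of their change in bond order on average, with a synchronicity of 0.98 at the transition state.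

The blind forecast that the transition state would be central does not hold: the saddle point is early.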